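I begin with the drawing: `c1(Oc2ccccc2)cc(c(N(C(c2c(O)nn3c2cccc3)=O)C[CH:6]=[CH2:9])[c:5]c1C)O[C@@H](C)CCC>>c1c(Oc2ccccc2)c([c:5]2[CH2:9][CH:6]CN(c2c1O[C@H](CCC)C)C(c1c(nn2ccccc21)O)=O)C`. C5 is a ring carbon with no hydrogen, and it carries the unpaired electron. I look at its two neighbours. One bears a methyl group, and a phenoxy group stands on the next ring carbon beyond it. The other bears the nitrogen, and a branched alkoxy group stands on the next ring carbon beyond that. The nitrogen holds an acyl group and the allyl group. In that allyl group a methylene carbon is joined to C6, and C6 is doubly bonded to the terminal C9.

The step is an attack of an aryl radical on an allyl group that closes a six-membered ring.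

Which bonds change? I read them off both sides. C9-C5 forms. C9-C6 becomes single. No bond breaks. In the product the unpaired electron sits on C6. Good, that fixes the bonds to watch.

Now I need geometry. How long is the double bond at the outset of the problem? I note C9-C6 of length 1.32 Å at the reactant end.

How close are C9 and C5 in the transition structure, and how much has C9-C6 stretched there? I find C9-C5 of length 2.34 Å at the saddle point, beside C9-C6 at 1.35 Å at the saddle.

And on the other side of the saddle point? The new ring has a C9-C5 distance of 1.51 Å at the product end, beside C9-C6 at 1.49 Å in the path's last minimum.

I turn to energies. Behind coordinates and energies stands OrbMol v2 (a neural network potential). For what comes next, counting starts at the reactant-side minimum, in gas-phase electronic energy.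

How high is the climb? I get a barrier of 3.7 kcal/mol. The path was traced from a single initial conformer.

Where does the step finish? I write down a reaction energy of -38.9 kcal/mol between the path's two minima. The potential aims to copy ωB97M-V with def2-TZVPD.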